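Ring first: in `CS[C:2](=[S:9])[O:1][CH2:5]/[CH:8]=[CH:7]/c1ccccc1>>CS[C:2]([S:9][C@H:7](c1ccccc1)[CH:8]=[CH2:5])=[O:1]` the bonds change among S9, C2, O1, C5, C8 and C7, and at the saddle point these reacting atoms form a ring of six atoms, in a boat shape.

Walking round those atoms in the reactant: S9 is double-bonded to C2, C2 is joined to O1, O1 is joined to the methylene carbon C5, C5 is joined to C8, C8 is double-bonded to C7, and C7 carries the phenyl group. C2 also carries a sulfur with a methyl group on it, and that sulfur stands outside the reacting atoms. S9 and C7 have no bond between them in the reactant.

As drawn, from left to right, this step is a [3,3] rearrangement of an O-allylic thiono compound to the S-allylic thiolo compound, drawn as one step.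

Reading the two sides against each other, S9-C7 forms and O1-C5 breaks. C2-O1 rises to a double bond and S9-C2 drops to a single bond. On the carbon chain, C5-C8 rises to a double bond and C8-C7 drops to a single bond. In the product C7 carries S9, the phenyl group and a vinyl group made of C8 and C5, and C2 is a carbonyl carbon between two sulfurs.

The saddle point and the minima on both sides were optimised at B3LYP-D3(BJ)/def2-SVP in gas phase. Every other level here is a single point on those structures. Open questions for later me: how high is the barrier at the geometry's own level, what does each other level give for the barrier and the reaction energy, and how far does each barrier lie from the reference?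

Here the level is B3LYP-D3(BJ)/def2-SVP in the gas phase, energies are told in electronic energy and a barrier is measured from the reactant at its lowest located minimum, save where something else is named.

Reference level, then: the step from the reactant to the saddle point has a 23.3 kcal/mol barrier above the reactant at its lowest located minimum, in electronic energy at B3LYP-D3(BJ)/def2-SVP in the gas phase. For the whole step, the calculation has a reaction energy that comes to -7.4 kcal/mol between the reactant and the product, each at its lowest located minimum, in electronic energy at B3LYP-D3(BJ)/def2-SVP in the gas phase.

Keeping the functional and changing the basis set brings in B3LYP-D3(BJ)/def2-TZVP. On the same structures the step has a 21.4 kcal/mol barrier above the reactant at its lowest located minimum, in electronic energy at B3LYP-D3(BJ)/def2-TZVP//B3LYP-D3(BJ)/def2-SVP in the gas phase. The same single point yields a reaction energy that comes to -9.3 kcal/mol between the reactant and the product, each at its lowest located minimum, in electronic energy at B3LYP-D3(BJ)/def2-TZVP//B3LYP-D3(BJ)/def2-SVP in the gas phase. With B3LYP-D3(BJ)/def2-SVP as the reference, B3LYP-D3(BJ)/def2-TZVP//B3LYP-D3(BJ)/def2-SVP gives a barrier, counted from the reactant at its lowest located minimum, that is 1.9 kcal/mol lower, in electronic energy in the gas phase.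

Now keep that basis set and change the functional, which brings in ωB97X-D/def2-TZVP. Here the step has a 29.5 kcal/mol barrier above the reactant at its lowest located minimum, in electronic energy at ωB97X-D/def2-TZVP//B3LYP-D3(BJ)/def2-SVP in the gas phase. Its single point yields a reaction energy that comes to -9.7 kcal/mol between the reactant and the product, each at its lowest located minimum, in electronic energy at ωB97X-D/def2-TZVP//B3LYP-D3(BJ)/def2-SVP in the gas phase. With B3LYP-D3(BJ)/def2-SVP as the reference, ωB97X-D/def2-TZVP//B3LYP-D3(BJ)/def2-SVP gives a barrier, counted from the reactant at its lowest located minimum, that is 6.2 kcal/mol higher, in electronic energy in the gas phase.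

The remaining pairing of functional and basis set gives the step a 27.8 kcal/mol barrier above the reactant at its lowest located minimum, in electronic energy at B3LYP/6-31G(d)//B3LYP-D3(BJ)/def2-SVP in the gas phase. This single point yields a reaction energy that comes to -4.0 kcal/mol between the reactant and the product, each at its lowest located minimum, in electronic energy at B3LYP/6-31G(d)//B3LYP-D3(BJ)/def2-SVP in the gas phase. With B3LYP-D3(BJ)/def2-SVP as the reference, B3LYP/6-31G(d)//B3LYP-D3(BJ)/def2-SVP gives a barrier, counted from the reactant at its lowest located minimum, that is 4.5 kcal/mol higher, in electronic energy in the gas phase.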